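Student: How high is the barrier when methylhydrazine hands its amino group to acetonitrile, and what does the transition state look like?

Let us begin with what a forecaster had to work from. It saw the drawn structures, the list of bonds that change, and the method and medium that were to be used. It saw nothing of the calculated energies or geometries. The reaction is `C[C:4]#[N:6].[CH3:9][NH:7][NH2:1]>>[NH:7]=[CH2:9].C/[C:4](=[N:6]/[H])[NH2:1]`, and partner A is `C[C:4]#[N:6]`, which bears C4 and N6, and partner B is `[CH3:9][NH:7][NH2:1]`, which bears N1, H9, N7 and C9. Reading the drawings, N1-C4 forms and H9-N6 forms, while C9-H9 breaks and N7-N1 breaks. The products are `C=N` and `[H]/N=C(/C)N`. The reacting atoms form a ring of six atoms at the transition state.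

From these drawings the forecaster reasoned toward a costly step. It reasoned that a hydrogen on a saturated carbon should be given up reluctantly. The forecaster thought that the nitrile nitrogen would be a weak taker of that hydrogen, since the linear nitrile would have to bend to receive it. The forecaster judged the bond between the two nitrogens to be weak and expected its cleavage to drive the step. Yet it reasoned that four bonds reorganising at once would leave little of that gain available at the saddle point. The hydrogen was pictured roughly midway between its two partners, so the bond to carbon should be clearly stretched. The forecaster argued that the bond between the nitrogens would be substantially but not completely broken, since the new bond to C4 should already be partly made to compensate. With making and breaking thought to be in balance, the forecaster expected a central transition state.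

Now to the optimised saddle point, starting with the hydrogen. The bond that gives it up starts with C9-H9 at 1.10 Å at the reactant end of the path, and at the top of the path the geometry has C9-H9 at 1.22 Å at the transition state. The forecast of 1.35 Å for C9-H9 came out 0.13 Å too long, which counts as a hit. The bond between the two nitrogens begins with N7-N1 at 1.42 Å at the reactant end of the path and the saddle point shows N7-N1 at 1.80 Å at the transition state. For this second distance, the forecast of 1.85 Å for N7-N1 came out 0.05 Å too long, which counts as a hit.

How far have the bonds come? A word on definitions: bond orders are Wiberg bond orders in the IAO basis and charges are IAO charges, at B3LYP-D3(BJ)/def2-SVP. By that count, N1-C4 stands at 74% of its change in bond order at the transition state, and H9-N6 stands at 30% of its change in bond order. For the two breaking bonds, C9-H9 stands at 34% of its change in bond order, and N7-N1 stands at 40% of its change in bond order. Over the whole set, the four forming and breaking bonds have made 44% of their change in bond order on average. On the position of the saddle point along the path, the blind forecast that the transition state would be central holds: the transition state is central.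

That leaves your question about the height. The convention comes beforehand: what follows is electronic energy at ωB97M-V/def2-TZVP on geometries from B3LYP-D3(BJ)/def2-SVP in the gas phase wherever nothing else is named, with each barrier counted from the separated molecules. The overall change from reactants to products is a reaction energy in electronic energy between the separate, relaxed molecules of the two sides at ωB97M-V/def2-TZVP//B3LYP-D3(BJ)/def2-SVP in the gas phase that comes to -17.4 kcal/mol. In the calculation the climb comes out as a barrier of 69.0 kcal/mol in electronic energy above the separated molecules at ωB97M-V/def2-TZVP//B3LYP-D3(BJ)/def2-SVP in the gas phase. The blind forecast of 45.0 kcal/mol for the barrier in electronic energy above the separated molecules at ωB97M-V/def2-TZVP//B3LYP-D3(BJ)/def2-SVP in the gas phase came out 24.0 kcal/mol too low.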